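`C[Si-:9](C)[S@H+:7]CC1CCCC1`

Start with the atoms on the left of the arrow. Si9 carries two methyl groups and a formal negative charge, and it is bonded to S7. S7 carries a formal positive charge, the hydrogen H7, and a methylene group that leads to a carbon ring. That ring has five members, and it stands away from the action as drawn, with nothing on it taking part in the bond changes.

The step as drawn is `C[Si-:9](C)[S@H+:7]CC1CCCC1>>C[SiH:9](C)[S:7]CC1CCCC1`.

As drawn, from left to right, this step is a shift of a hydrogen from sulfur to silicon in the Lewis adduct of a silylene with a single thiol molecule, the second half of the insertion into the S-H bond, computed in the gas phase.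

Reading the two sides against each other, S7-H7 breaks and Si9-H7 forms, and both formal charges are gone on the right. Nothing else in the drawing needs to move for that to happen.

Anyone planning around this step wants one figure for the climb. How high is the saddle point that H7 has to cross? And which figure do I take, once the kind of energy is open to choice?

Unless something else is named, an energy here is an electronic energy at ωB97M-V/def2-TZVP on geometries from B3LYP-D3(BJ)/def2-SVP in the gas phase and a barrier is counted from the minimum at the reactant end of the path.

Getting H7 across from S7 to Si9 costs a 12.4 kcal/mol barrier above the minimum at the reactant end of the path, in electronic energy at ωB97M-V/def2-TZVP//B3LYP-D3(BJ)/def2-SVP in the gas phase.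

One rung on from the bare energy, the same saddle point stands at a 10.4 kcal/mol barrier above the minimum at the reactant end of the path, in electronic energy with zero-point energy at ωB97M-V/def2-TZVP//B3LYP-D3(BJ)/def2-SVP in the gas phase.

The next rung gives a 10.1 kcal/mol barrier above the minimum at the reactant end of the path, in enthalpy at ωB97M-V/def2-TZVP//B3LYP-D3(BJ)/def2-SVP in the gas phase.

Next comes the quantity a chemist puts into a rate equation, the one that tells how readily molecules cross a saddle point at a given temperature.

For this saddle point the calculation has an 11.3 kcal/mol barrier above the minimum at the reactant end of the path, in free energy (harmonic, 1 atm) at ωB97M-V/def2-TZVP//B3LYP-D3(BJ)/def2-SVP in the gas phase.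

A different handling of the low modes brings a 10.8 kcal/mol barrier above the minimum at the reactant end of the path, in free energy (low modes after Grimme, 1 atm) at ωB97M-V/def2-TZVP//B3LYP-D3(BJ)/def2-SVP in the gas phase.

The standard state is the last choice on offer. With harmonic vibrations the switch gives an 11.3 kcal/mol barrier above the minimum at the reactant end of the path, in free energy (harmonic, 1 M) at ωB97M-V/def2-TZVP//B3LYP-D3(BJ)/def2-SVP in the gas phase.

With the low modes handled the other way, the same switch leaves a 10.8 kcal/mol barrier above the minimum at the reactant end of the path, in free energy (low modes after Grimme, 1 M) at ωB97M-V/def2-TZVP//B3LYP-D3(BJ)/def2-SVP in the gas phase.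

Where does the step lead? It ends at `C[SiH:9](C)[S:7]CC1CCCC1`, with the former H7 on Si9.

The step has a reaction energy of -53.2 kcal/mol between the minima at the two ends of the path, in electronic energy at B3LYP-D3(BJ)/def2-SVP in the gas phase.

It also has a reaction energy of -55.1 kcal/mol between the minima at the two ends of the path, in electronic energy at ωB97M-V/def2-TZVP//B3LYP-D3(BJ)/def2-SVP in the gas phase.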